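`C[N:5]=[N+:9]=[N-:3].CC/[CH:7]=[CH:4]/C=O`

Notes to self on the methyl azide plus pentenal cycloaddition. The ring in which the bonds change has five atoms at the saddle point: N5, N9 and N3 from the azide, C7 and C4 from the alkene. The whole step is `C[N:5]=[N+:9]=[N-:3].CC/[CH:7]=[CH:4]/C=O>>CC[C@H:7]1[N:5](C)[N:9]=[N:3][C@@H:4]1C=O`.

Reading the drawn structures. In `C[N:5]=[N+:9]=[N-:3]` the three nitrogens form a chain: N5 carries the methyl group, N9 is the central atom with the positive formal charge, N3 is the terminal atom with the negative one. In `CC/[CH:7]=[CH:4]/C=O` C7 bears the ethyl group and C4 bears the aldehyde group. Two bonds form: N5-C7 forms and N3-C4 forms. So the methylated nitrogen ends up next to the ethyl-bearing carbon, and the terminal nitrogen next to the carbon with the aldehyde. N5-N9 drops to a single bond, and C7-C4 drops to a single bond as well. The product `CC[C@@H]1[C@@H](C=O)N=NN1C` is neutral, with no formal charges left. At the saddle point, the aldehyde's carbonyl group is s-cis to the reacting C7-C4 double bond.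

All stationary points, meaning the saddle point and the minima on both sides, were optimised at B3LYP-D3(BJ)/def2-SVP; each further level is a single point on those structures.

Open questions for these notes: how high is the barrier at the geometry's own level, and what does each of the three further levels make of it? What does each give for the reaction energy?

Convention before any energy: unless something else is named, an energy here is an electronic energy at B3LYP-D3(BJ)/def2-SVP in the gas phase, and a barrier is counted from the separated molecules. At the geometry's own level the cycloaddition has a 10.6 kcal/mol barrier in electronic energy above the separated molecules at B3LYP-D3(BJ)/def2-SVP in the gas phase. Forming the two bonds comes with a reaction energy of -24.9 kcal/mol in electronic energy between the separate, relaxed molecules of the two sides at B3LYP-D3(BJ)/def2-SVP in the gas phase.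

Now the two levels that share a functional name. The single points yield a 13.2 kcal/mol barrier in electronic energy above the separated molecules at M06-2X/6-31G(d)//B3LYP-D3(BJ)/def2-SVP in the gas phase, alongside a reaction energy of -32.8 kcal/mol in electronic energy between the separate, relaxed molecules of the two sides at M06-2X/6-31G(d)//B3LYP-D3(BJ)/def2-SVP in the gas phase. Against the starting level, in electronic energy in the gas phase, the change from B3LYP-D3(BJ)/def2-SVP to M06-2X/6-31G(d)//B3LYP-D3(BJ)/def2-SVP raises the barrier, counted from the separated molecules, by 2.5 kcal/mol.

Then its partner. Here the step has a 14.9 kcal/mol barrier in electronic energy above the separated molecules at M06-2X/6-311+G(d,p)//B3LYP-D3(BJ)/def2-SVP in the gas phase, and with it a reaction energy of -28.8 kcal/mol in electronic energy between the separate, relaxed molecules of the two sides at M06-2X/6-311+G(d,p)//B3LYP-D3(BJ)/def2-SVP in the gas phase. As for the shift, in electronic energy in the gas phase, the change from B3LYP-D3(BJ)/def2-SVP to M06-2X/6-311+G(d,p)//B3LYP-D3(BJ)/def2-SVP raises the barrier, counted from the separated molecules, by 4.3 kcal/mol.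

The remaining level returns a 14.2 kcal/mol barrier in electronic energy above the separated molecules at PBE0-D3(BJ)/def2-TZVP//B3LYP-D3(BJ)/def2-SVP in the gas phase, paired with a reaction energy of -26.9 kcal/mol in electronic energy between the separate, relaxed molecules of the two sides at PBE0-D3(BJ)/def2-TZVP//B3LYP-D3(BJ)/def2-SVP in the gas phase. For this one, in electronic energy in the gas phase, the change from B3LYP-D3(BJ)/def2-SVP to PBE0-D3(BJ)/def2-TZVP//B3LYP-D3(BJ)/def2-SVP raises the barrier, counted from the separated molecules, by 3.5 kcal/mol.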